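Look first at what sits on the reacting carbons. Drawn out, the step is `CC(=O)O[C:9](/[CH:4]=[CH:3]/COC[CH:5]=[CH2:7])=[CH2:2]>>CC(=O)O[C:9]1=[CH:4][C@H:3]2COC[C@H:5]2[CH2:7][CH2:2]1`. C9 carries the ester group through its oxygen, and C2 beside it is a methylene end. C3 and C5 are linked by a chain of a methylene, an ether oxygen and a second methylene, and C7 is the methylene end of the alkene at C5. The new bonds are C3-C5 and C2-C7. C4-C9 rises to a double bond, while C3-C4 drops to a single bond, C9-C2 drops to a single bond and C5-C7 drops to a single bond. A six-membered carbon ring and a five-membered ring holding the ether oxygen result. As drawn, from left to right, this step is an intramolecular Diels-Alder reaction.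

The forecaster reasoned that the ester oxygen on C9 would push electron density into the diene. It expected only a partial electronic match with an alkene that carries no activating group. It thought the tether would cost some energy. The cis ring fusion should let the five-membered ring close with little twisting. For the reaction energy, the forecaster reasoned that turning two pi bonds into two sigma bonds should release a great deal of energy. It expected ring tension and the lost conjugation of the diene to temper that slightly.

The setting, unless another is named: electronic energy, ωB97M-V/def2-TZVP//B3LYP-D3(BJ)/def2-SVP, the gas phase, with a barrier measured from the reactant at its lowest located minimum. The calculation finds a barrier of 23.5 kcal/mol at ωB97M-V/def2-TZVP//B3LYP-D3(BJ)/def2-SVP in the gas phase, in electronic energy, above the reactant at its lowest located minimum. On the height of the climb: the blind forecast of 27.0 kcal/mol for the barrier in electronic energy above the reactant at its lowest located minimum at ωB97M-V/def2-TZVP//B3LYP-D3(BJ)/def2-SVP in the gas phase proved 3.5 kcal/mol too high.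

The same saddle point next shows a barrier of 24.3 kcal/mol at ωB97M-V/def2-TZVP//B3LYP-D3(BJ)/def2-SVP in the gas phase, in electronic energy with zero-point energy, above the reactant at its lowest located minimum. Going from electronic energy to electronic energy with zero-point energy at B3LYP-D3(BJ)/def2-SVP in the gas phase moves the barrier, counted from the reactant at its lowest located minimum, by 0.8 kcal/mol: the two values count as about the same. Enthalpy comes next, with a barrier of 23.0 kcal/mol at ωB97M-V/def2-TZVP//B3LYP-D3(BJ)/def2-SVP in the gas phase, in enthalpy, above the reactant at its lowest located minimum. Going from electronic energy to enthalpy at B3LYP-D3(BJ)/def2-SVP in the gas phase moves the barrier, counted from the reactant at its lowest located minimum, by 0.5 kcal/mol: the two values count as about the same. Free energy brings a barrier of 27.5 kcal/mol at ωB97M-V/def2-TZVP//B3LYP-D3(BJ)/def2-SVP in the gas phase, in free energy (harmonic, 1 atm), above the reactant at its lowest located minimum. Going from electronic energy to free energy (harmonic, 1 atm) at B3LYP-D3(BJ)/def2-SVP in the gas phase raises the barrier, counted from the reactant at its lowest located minimum, by 4.0 kcal/mol. Treating the low modes after Grimme gives a barrier of 26.5 kcal/mol at ωB97M-V/def2-TZVP//B3LYP-D3(BJ)/def2-SVP in the gas phase, in free energy (low modes after Grimme, 1 atm), above the reactant at its lowest located minimum. Going from electronic energy to free energy (low modes after Grimme, 1 atm) at B3LYP-D3(BJ)/def2-SVP in the gas phase raises the barrier, counted from the reactant at its lowest located minimum, by 3.0 kcal/mol.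

The standard state of a free energy is the reference concentration of each dissolved species to which that value refers. On that footing the harmonic treatment has a barrier of 27.5 kcal/mol at ωB97M-V/def2-TZVP//B3LYP-D3(BJ)/def2-SVP in the gas phase, in free energy (harmonic, 1 M), above the reactant at its lowest located minimum. The Grimme treatment has a barrier of 26.5 kcal/mol at ωB97M-V/def2-TZVP//B3LYP-D3(BJ)/def2-SVP in the gas phase, in free energy (low modes after Grimme, 1 M), above the reactant at its lowest located minimum.

Now hold the geometries fixed and change the method. On the geometries optimised at B3LYP-D3(BJ)/def2-SVP, the saddle point's and those of the minima on both sides, the barrier in electronic energy above the reactant at its lowest located minimum in the gas phase comes to 19.3 kcal/mol at B3LYP-D3(BJ)/def2-SVP, 20.7 kcal/mol at M06-2X/6-31G(d), 17.6 kcal/mol at PBE0-D3(BJ)/def2-SVP, 22.9 kcal/mol at ωB97X-D/def2-SVP and 23.5 kcal/mol at ωB97M-V/def2-TZVP. Taking the methods one at a time, in electronic energy in the gas phase, the change from B3LYP-D3(BJ)/def2-SVP to M06-2X/6-31G(d)//B3LYP-D3(BJ)/def2-SVP raises the barrier, counted from the reactant at its lowest located minimum, by 1.4 kcal/mol. Then, in electronic energy in the gas phase, the change from B3LYP-D3(BJ)/def2-SVP to PBE0-D3(BJ)/def2-SVP//B3LYP-D3(BJ)/def2-SVP lowers the barrier, counted from the reactant at its lowest located minimum, by 1.7 kcal/mol. Finally, in electronic energy in the gas phase, the change from B3LYP-D3(BJ)/def2-SVP to ωB97X-D/def2-SVP//B3LYP-D3(BJ)/def2-SVP raises the barrier, counted from the reactant at its lowest located minimum, by 3.6 kcal/mol.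

Now for where the step leads. The path ends with a reaction energy of -44.1 kcal/mol at ωB97M-V/def2-TZVP//B3LYP-D3(BJ)/def2-SVP in the gas phase, in electronic energy, between the minima at the two ends of the path. The geometry's own method gives a reaction energy of -40.4 kcal/mol at B3LYP-D3(BJ)/def2-SVP in the gas phase, in electronic energy, between the minima at the two ends of the path. The step has a reaction energy of -42.6 kcal/mol at ωB97M-V/def2-TZVP//B3LYP-D3(BJ)/def2-SVP in the gas phase, in electronic energy, between the reactant and the product, each at its lowest located minimum. The blind forecast of -38.0 kcal/mol for the reaction energy in electronic energy between the reactant and the product, each at its lowest located minimum at ωB97M-V/def2-TZVP//B3LYP-D3(BJ)/def2-SVP in the gas phase proved 4.6 kcal/mol too high.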